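Three bonds have to break in `O=[C:9]([O:10][CH:4]([OH:1])[OH:8])[CH3:3]`: C4-H4, C3-C9 and C4-O10. One bond, C3-H4, forms. The hydrogen H4 leaves the carbon C4 that carries the two hydroxyl oxygens O1 and O8, and it ends on the methyl carbon C3.

What is left when these changes are done? The methyl group with H4 is methane, `C`. C9 keeps its carbonyl oxygen and O10, and C9-O10 rises to a double bond, which gives carbon dioxide, `O=C=O`. C4 keeps only O1 and O8 and is drawn as `[H]/[O+]=[C-]\O`, in which its bond to one of these oxygens rises to a double bond. One molecule has become three.

How are the reacting atoms arranged at the saddle point? H4 is bonded to C4, C4 to O10, O10 to C9, C9 to C3, and the new bond joins C3 to H4. These five atoms form a ring at the saddle point, while the bonds from C4 to O1 and O8 lie outside that ring.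

How high is the barrier of a step that breaks three bonds and makes one? An energy needs a convention, and here energies are given in electronic energy at B3LYP-D3(BJ)/def2-SVP in the gas phase, unless something else is named, and a barrier is counted from the minimum at the reactant end of the path. The saddle point and the minima on both sides of it were optimised at this level, and every other level is a single point on those geometries. For the geometry's own level the calculation finds a barrier in electronic energy above the minimum at the reactant end of the path at B3LYP-D3(BJ)/def2-SVP in the gas phase that comes to 84.7 kcal/mol. The fragments lie at a reaction energy of 30.9 kcal/mol in electronic energy between the minima at the two ends of the path at B3LYP-D3(BJ)/def2-SVP in the gas phase.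

What does the same functional and basis set give once the dispersion term is left out? The single points yield a barrier in electronic energy above the minimum at the reactant end of the path at B3LYP/def2-SVP//B3LYP-D3(BJ)/def2-SVP in the gas phase that comes to 84.8 kcal/mol. As for the shift, set against B3LYP-D3(BJ)/def2-SVP, B3LYP/def2-SVP//B3LYP-D3(BJ)/def2-SVP moves the barrier, counted from the minimum at the reactant end of the path, by 0.1 kcal/mol, which counts as about the same, both in electronic energy in the gas phase. Between the two ends of the path this level has a reaction energy of 29.2 kcal/mol in electronic energy between the minima at the two ends of the path at B3LYP/def2-SVP//B3LYP-D3(BJ)/def2-SVP in the gas phase.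

What remains is the level with another functional and another basis set. There the climb comes out as a barrier in electronic energy above the minimum at the reactant end of the path at ωB97M-V/def2-TZVP//B3LYP-D3(BJ)/def2-SVP in the gas phase that comes to 89.8 kcal/mol. The two ends of the path are separated by a reaction energy of 30.9 kcal/mol in electronic energy between the minima at the two ends of the path at ωB97M-V/def2-TZVP//B3LYP-D3(BJ)/def2-SVP in the gas phase. Set against B3LYP-D3(BJ)/def2-SVP, ωB97M-V/def2-TZVP//B3LYP-D3(BJ)/def2-SVP raises the barrier, counted from the minimum at the reactant end of the path, by 5.2 kcal/mol, both in electronic energy in the gas phase.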